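`C/[CH:2]=[CH:8]/[CH:6]=[CH:3]/C.c1coc([CH:1]=[O:7])n1`

We begin with the ring of six reacting atoms on the board, C1, O7, C3, C6, C8 and C2, labelled in `C/[CH:2]=[CH:8]/[CH:6]=[CH:3]/C.c1coc([CH:1]=[O:7])n1>>C[C@H:2]1[CH:8]=[CH:6][C@@H:3](C)[O:7][C@@H:1]1c1ncco1`. The diene `C/[CH:2]=[CH:8]/[CH:6]=[CH:3]/C` brings the chain C2, C8, C6, C3, with a methyl group on each of its two end carbons, C2 and C3. The aldehyde `[O:7]=[CH:1]c1ncco1` brings C1 and O7. Two bonds form, C2-C1 and C3-O7. C1-O7 drops to a single bond. C2-C8 drops to a single bond, C6-C3 drops to a single bond, and C8-C6 rises to a double bond. What we draw at the end, `C[C@@H]1C=C[C@H](C)[C@@H](c2ncco2)O1`, is a ring of six atoms with one oxygen in it. All five members run over these same six atoms with this same diene.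

What varies is one group, and it sits directly on C1, a reacting atom. In the oxazol-2-yl member, the carbon joined to C1 stands between the ring oxygen and the ring nitrogen of a five-membered ring. The aldehyde `[O:7]=[CH:1]c1cccc(F)c1` carries 3-fluorophenyl, and `[O:7]=[CH:1]c1ccccc1Cl` carries 2-chlorophenyl. In the 2-chlorophenyl group the chlorine stands on the ring carbon next to the one joined to C1, while in the 3-fluorophenyl group one ring carbon lies between that carbon and the fluorine. In `[O:7]=[CH:1]C1CCC1` the cyclobutyl group joins C1 through a saturated carbon of a four-membered ring, and in `[O:7]=[CH:1]C(F)F` the difluoromethyl group joins it through a saturated carbon with two fluorines on it. So we have two groups of members on the board: three with an unsaturated ring on C1, and two with a saturated carbon there.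

How high is the climb for each group on C1? What else changes from member to member along with it? We need our terms for the energies: energies are given in electronic energy at ωB97M-V/def2-TZVP//B3LYP-D3(BJ)/def2-SVP in the gas phase and a barrier is counted from the separated molecules, unless something else is named. Each member's transition state is the exo one; the endo paths are not compared here. Let us write up the group with two fluorines first: the lowest barrier in electronic energy above the separated molecules at ωB97M-V/def2-TZVP//B3LYP-D3(BJ)/def2-SVP in the gas phase in the series is 18.8 kcal/mol, for the difluoromethyl member. Now the oxazol-2-yl and cyclobutyl members go side by side, and the barrier in electronic energy above the separated molecules at ωB97M-V/def2-TZVP//B3LYP-D3(BJ)/def2-SVP in the gas phase for the cyclobutyl member, 24.5 kcal/mol, is higher than that for the oxazol-2-yl member, 20.3 kcal/mol. For the two phenyl members, the barrier in electronic energy above the separated molecules at ωB97M-V/def2-TZVP//B3LYP-D3(BJ)/def2-SVP in the gas phase for the 3-fluorophenyl member, 24.3 kcal/mol, and that for the 2-chlorophenyl member, 23.4 kcal/mol, are about the same. Across all five, the calculation finds a range of 5.7 kcal/mol between the lowest and the highest value of the barrier in electronic energy above the separated molecules at ωB97M-V/def2-TZVP//B3LYP-D3(BJ)/def2-SVP in the gas phase in the series. Beside it we write a range of 8.3 kcal/mol between the lowest and the highest value of the barrier in electronic energy above the separated molecules at B3LYP-D3(BJ)/def2-SVP in the gas phase in the series.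

We take the other quantities one at a time, and we begin with the two new bonds at the transition state. What is the C2-C1 distance in each member? In the optimised structures, in rising order of the length of C2-C1 at the transition state: the cyclobutyl member, 2.08 Å, and the difluoromethyl member, 2.09 Å, about the same; the 2-chlorophenyl member, 2.13 Å, and the 3-fluorophenyl member, 2.13 Å, and the oxazol-2-yl member, 2.15 Å, about the same. Does that distance go along with the barrier here?

Among the five members, in three of the five pairs that differ in both, the lower barrier in electronic energy above the separated molecules at ωB97M-V/def2-TZVP//B3LYP-D3(BJ)/def2-SVP in the gas phase goes with the shorter C2-C1 distance at the transition state, in the other two with the longer: the two do not go one way together; in three further pairs the barrier differs though that distance does not.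

The other new bond is C3-O7. In the same structures, in rising order of the length of C3-O7 at the transition state: the 2-chlorophenyl member, 1.93 Å, and the 3-fluorophenyl member, 1.93 Å, and the oxazol-2-yl member, 1.94 Å, about the same; the cyclobutyl member, 2.00 Å; the difluoromethyl member, 2.06 Å. Does the C3-O7 distance go along with the barrier here?

Among the five members, in four of the six pairs that differ in both, the lower barrier in electronic energy above the separated molecules at ωB97M-V/def2-TZVP//B3LYP-D3(BJ)/def2-SVP in the gas phase goes with the longer C3-O7 distance at the transition state, in the other two with the shorter: the two do not go one way together; in two further pairs the barrier differs though that distance does not.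

One convention before we leave the distances: by bond order is meant the Wiberg bond order in the IAO basis, at B3LYP-D3(BJ)/def2-SVP. How much of its change in bond order has C3-O7 made at the transition state? In rising order of the share of its change in bond order that C3-O7 has made at the transition state: the difluoromethyl member, 33%, and the cyclobutyl member, 37%, about the same; the 2-chlorophenyl member, 43%, and the 3-fluorophenyl member, 43%, and the oxazol-2-yl member, 43%, about the same. We ask the same of C2-C1, starting with the three members with an unsaturated ring on C1. C2-C1 has made 43% of its change in bond order at the transition state of the oxazol-2-yl member; C2-C1 has made 45% of its change in bond order at the transition state of the 3-fluorophenyl member; and C2-C1 has made 45% of its change in bond order at the transition state of the 2-chlorophenyl member. For the two members with a saturated carbon on C1, C2-C1 has made 47% of its change in bond order at the transition state of the cyclobutyl member, and C2-C1 has made 44% of its change in bond order at the transition state of the difluoromethyl member.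

Which of the two new bonds has come further in the three members with the unsaturated ring? At the transition state of the oxazol-2-yl member, C3-O7 and C2-C1 are about equally far along; C2-C1 and C3-O7 are about equally far along at the transition state of the 3-fluorophenyl member; and at the transition state of the 2-chlorophenyl member, C2-C1 and C3-O7 are about equally far along. And where on the path does each transition state stand? The transition state of the difluoromethyl member is early, and the transition state of the cyclobutyl member is central. For the three with the unsaturated ring, the transition state of the 3-fluorophenyl member is central, the transition state of the 2-chlorophenyl member is central, and the transition state of the oxazol-2-yl member is central.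

Now the reaction energies. In rising order of the reaction energy in electronic energy between the separate, relaxed molecules of the two sides at ωB97M-V/def2-TZVP//B3LYP-D3(BJ)/def2-SVP in the gas phase: the difluoromethyl member, -32.5 kcal/mol; the oxazol-2-yl member, -28.2 kcal/mol; the cyclobutyl member, -26.5 kcal/mol; the 2-chlorophenyl member, -25.3 kcal/mol; the 3-fluorophenyl member, -24.0 kcal/mol. Does the reaction energy go along with the barrier here?

Among the five members, in seven of the eight pairs that differ in both, the lower barrier in electronic energy above the separated molecules at ωB97M-V/def2-TZVP//B3LYP-D3(BJ)/def2-SVP in the gas phase goes with the lower reaction energy between the separate, relaxed molecules of the two sides, in the other one with the higher.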